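The case under discussion is drawn as `C/[CH:3]=[CH:1]/[CH:7]=[CH:2]\[C:4](Oc1ccccc1)=[C:5]=O>>C[C@H:3]1[CH:1]=[CH:7][CH:2]=[C:4](Oc2ccccc2)[C:5]1=O`. The methyl group sits on C3, at one end of the conjugated chain, and the phenoxy group sits on C4, next to C5, which carries the oxygen. Between the two reacting ends lie C1, C7 and C2. In the drawing, C5-C3 forms, C4-C2 and C7-C1 rise to double bonds, and C5-C4, C2-C7 and C1-C3 drop to single bonds. The product is a six-membered carbon ring with a ketone group.

The step drawn here, read from left to right, is a six-electron ring closure of a dienylketene to a cyclohexa-2,4-dienone.

How high is the barrier of this closure, and can one number describe it? How does that number move with the kind of energy and with the level of theory?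

Throughout, energies are given in electronic energy at ωB97M-V/def2-TZVP//B3LYP-D3(BJ)/def2-SVP in the gas phase, unless something else is named, and a barrier is counted from the reactant at its lowest located minimum. For the closure, the calculation gives a barrier in electronic energy above the reactant at its lowest located minimum at ωB97M-V/def2-TZVP//B3LYP-D3(BJ)/def2-SVP in the gas phase that comes to 7.1 kcal/mol.

The kinds of energy come first. Zero-point energy is the vibrational energy that a molecule keeps at absolute zero. With this term included, the step has a barrier in electronic energy with zero-point energy above the reactant at its lowest located minimum at ωB97M-V/def2-TZVP//B3LYP-D3(BJ)/def2-SVP in the gas phase that comes to 7.0 kcal/mol. Seen from the level of the geometry, going from electronic energy to electronic energy with zero-point energy at B3LYP-D3(BJ)/def2-SVP in the gas phase moves the barrier, counted from the reactant at its lowest located minimum, by 0.1 kcal/mol, which counts as about the same. Enthalpy comes next, with a barrier in enthalpy above the reactant at its lowest located minimum at ωB97M-V/def2-TZVP//B3LYP-D3(BJ)/def2-SVP in the gas phase that comes to 6.2 kcal/mol. On the same comparison, going from electronic energy to enthalpy at B3LYP-D3(BJ)/def2-SVP in the gas phase moves the barrier, counted from the reactant at its lowest located minimum, by 0.9 kcal/mol, which counts as about the same. The closure then shows a barrier in free energy (harmonic, 1 atm) above the reactant at its lowest located minimum at ωB97M-V/def2-TZVP//B3LYP-D3(BJ)/def2-SVP in the gas phase that comes to 8.8 kcal/mol. The matching comparison is plain: going from electronic energy to free energy (harmonic, 1 atm) at B3LYP-D3(BJ)/def2-SVP in the gas phase raises the barrier, counted from the reactant at its lowest located minimum, by 1.7 kcal/mol. Treating the low modes separately leaves the step with a barrier in free energy (low modes after Grimme, 1 atm) above the reactant at its lowest located minimum at ωB97M-V/def2-TZVP//B3LYP-D3(BJ)/def2-SVP in the gas phase that comes to 8.2 kcal/mol. Here, going from electronic energy to free energy (low modes after Grimme, 1 atm) at B3LYP-D3(BJ)/def2-SVP in the gas phase raises the barrier, counted from the reactant at its lowest located minimum, by 1.1 kcal/mol. The standard state is the next choice, and the closure has a barrier in free energy (harmonic, 1 M) above the reactant at its lowest located minimum at ωB97M-V/def2-TZVP//B3LYP-D3(BJ)/def2-SVP in the gas phase that comes to 8.8 kcal/mol. With both choices made, the step has a barrier in free energy (low modes after Grimme, 1 M) above the reactant at its lowest located minimum at ωB97M-V/def2-TZVP//B3LYP-D3(BJ)/def2-SVP in the gas phase that comes to 8.2 kcal/mol.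

What do other levels give for the same geometries? The barrier in electronic energy above the reactant at its lowest located minimum in the gas phase, always with the saddle point and the minima on both sides as optimised at B3LYP-D3(BJ)/def2-SVP, comes to 4.5 kcal/mol at B3LYP-D3(BJ)/def2-SVP, 7.1 kcal/mol at M06-2X/6-311+G(d,p), 6.7 kcal/mol at ωB97X-D/def2-SVP, 8.2 kcal/mol at ωB97X-D/def2-TZVP and 7.1 kcal/mol at ωB97M-V/def2-TZVP. Each can be set against the level of the geometry in turn. To begin with, going from B3LYP-D3(BJ)/def2-SVP to M06-2X/6-311+G(d,p)//B3LYP-D3(BJ)/def2-SVP, in electronic energy in the gas phase, raises the barrier, counted from the reactant at its lowest located minimum, by 2.6 kcal/mol. Next, going from B3LYP-D3(BJ)/def2-SVP to ωB97X-D/def2-SVP//B3LYP-D3(BJ)/def2-SVP, in electronic energy in the gas phase, raises the barrier, counted from the reactant at its lowest located minimum, by 2.2 kcal/mol. Finally, going from B3LYP-D3(BJ)/def2-SVP to ωB97X-D/def2-TZVP//B3LYP-D3(BJ)/def2-SVP, in electronic energy in the gas phase, raises the barrier, counted from the reactant at its lowest located minimum, by 3.7 kcal/mol.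

The closure ends at the cyclic ketone. The geometry's level shows a -36.3 kcal/mol reaction energy in electronic energy between the minima at the two ends of the path at B3LYP-D3(BJ)/def2-SVP in the gas phase. The step has a -37.0 kcal/mol reaction energy in electronic energy between the minima at the two ends of the path at ωB97M-V/def2-TZVP//B3LYP-D3(BJ)/def2-SVP in the gas phase.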